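Let us read the drawing before anything else: `CC[C:2](=[O:4])/[CH:6]=[C:9](/C)[O:8][C:3](=O)OC>>CC/[C:2]([O:4][C:3](=O)OC)=[CH:6]/[C:9](C)=[O:8]`. On the left, C2 carries an ethyl group and is double-bonded to O4. C6 bears one hydrogen and links C2 to C9. C9 carries a methyl group and O8, and O8 carries C3, the carbon of a methoxycarbonyl group. On the right, O4 holds C3, and O8 is a ketone oxygen on C9. As drawn, from left to right, this step is a 1,5-shift of an acyl group between the two oxygens of an enol ester of a 1,3-dicarbonyl compound. So O4-C3 forms and O8-C3 breaks. In the drawing, C2-C6 rises to a double bond, C9-O8 rises to a double bond, O4-C2 drops to a single bond and C6-C9 drops to a single bond.

What should we make of this from the structures alone? One would expect O4 to reach C3 through its lone pairs. The forecaster reasoned that the methoxy group would make C3 a weaker electrophile and raise the barrier. It argued that a strong push from the enol oxygen would work against this. The forecaster assumed that O4 would have to build its bond before O8 could depart. It also expected the two ester oxygens to stabilise a tetrahedral-like arrangement at C3. It expected O4-C3 to run ahead of O8-C3. The forecaster concluded that the path would run in two stages, addition-like and then elimination-like. The forecaster judged that the reaction would be almost thermoneutral. It expected a central transition state for that reason.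

Now we turn to the calculation. The level is B3LYP-D3(BJ)/def2-SVP in the gas phase and the energies are given in electronic energy, unless something else is named; a barrier is counted from the minimum at the reactant end of the path. The charges are IAO charges and the bond orders are of Wiberg's kind, in the IAO basis.

Where does the transition state lie? The transition state lies at 50% of the stretch of the path in which the bonds change. Let us watch O4 and O8 around C3 there: at 50% of the stretch of the path in which the bonds change the electronic energy at B3LYP-D3(BJ)/def2-SVP in the gas phase is 15.5 kcal/mol above the minimum at the reactant end of the path, with O4-C3 at 1.71 Å (bond order 0.48), O8-C3 at 1.71 Å (0.48). The blind forecast that the transition state would be central holds: judged by how far the bond changes have come, the transition state is central.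

The climb to this saddle point comes out as a barrier in electronic energy above the minimum at the reactant end of the path at B3LYP-D3(BJ)/def2-SVP in the gas phase that comes to 15.5 kcal/mol. Beside it stands a barrier in electronic energy above the minimum at the reactant end of the path at ωB97M-V/def2-TZVP//B3LYP-D3(BJ)/def2-SVP in the gas phase that comes to 17.0 kcal/mol. As for the height of the climb, the blind forecast of 28.0 kcal/mol for the barrier in electronic energy above the minimum at the reactant end of the path at B3LYP-D3(BJ)/def2-SVP in the gas phase lies 12.5 kcal/mol over the calculated value.

Do O4-C3 and O8-C3 change one after the other, or in concert? The blind forecast that O4-C3 would change before O8-C3 along the path does not hold: along the path O8-C3 and O4-C3 change together. Taking each bond in turn, O4-C3 is half changed at 51% of the stretch of the path in which the bonds change, and O8-C3 is half changed at 50% of that stretch. The blind forecast that the path would run in two stages does not hold: along the path the bonds change in one stage.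

We look once more at O4-C3 and O8-C3, where at 98% of the stretch of the path in which the bonds change the electronic energy at B3LYP-D3(BJ)/def2-SVP in the gas phase is 3.9 kcal/mol above the minimum at the reactant end of the path, with O4-C3 at 1.41 Å (bond order 0.88), O8-C3 at 2.29 Å (0.06). The point at 98% of that stretch is not the path's end: its energy stands 3.4 kcal/mol above the minimum at the product end of the path. The calculation gives a 0.5 kcal/mol reaction energy in electronic energy between the minima at the two ends of the path at B3LYP-D3(BJ)/def2-SVP in the gas phase.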